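`C[O:9]/[C:7](C)=[C:5](/N)[C:3]#N`

Which bonds have to be made and broken among O9, C3, C5 and C7? You can read them off the reaction as drawn: `C[O:9]/[C:7](C)=[C:5](/N)[C:3]#N>>C[O:9][C:3]#N.C[C:7]#[C:5]N`. Sorted by what happens to the bonds, this step stands with steps that start from one molecule, from a public data set, recomputed alike, in which likewise a carbon-oxygen bond forms, a carbon-carbon bond breaks, a carbon-oxygen bond breaks and a carbon-carbon double bond becomes a triple bond. Membership goes by the changing bonds and by which of them share an atom, not by what else the molecule bears; the largest member has 10 non-hydrogen atoms.

What is the reactant? It is an open-chain alkene with a double bond between C7 and C5, and each of these two carbons bears two groups. C7 bears a methyl group and the methoxy oxygen O9. C5 bears an amino group and the cyano group, joined through its carbon C3. Now look at how the double bond is drawn: O9 and C3 stand on the same side of it, and the amino group stands opposite O9.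

What happens at O9? C7-O9 breaks and O9-C3 forms. C5-C3 breaks as well, and C7-C5 rises to a triple bond. At the saddle point, the reacting atoms O9, C3, C5 and C7 form a ring of four atoms. And what do you get from the one molecule? You get two. In the first, C3 of the cyano group now bears the methoxy group. In the second, C7 and C5 share a triple bond, with C7 bearing its methyl group and C5 its amino group.

Electronic energies in the gas phase, barriers from the minimum at the reactant end of the path; both levels on geometries from B3LYP-D3(BJ)/def2-SVP. From M06-2X/def2-TZVP to ωB97M-V/def2-TZVP this step's barrier goes from 87.1 kcal/mol to 84.5 kcal/mol: by -2.6 kcal/mol. Eight of ten of the 87 steps of its class computed alike show a move between -3.5 kcal/mol and -1.5 kcal/mol, with a median of -2.3 kcal/mol: this step lies inside that span. For a next step of this class computed alike, add the class's median to its barrier at M06-2X/def2-TZVP and allow 1.2 kcal/mol either way for the barrier at ωB97M-V/def2-TZVP: eight of ten or more of the counted steps lay inside. If nothing is added, this step's barrier at M06-2X/def2-TZVP is 2.6 kcal/mol off the one at ωB97M-V/def2-TZVP; the sum with the median, 84.8 kcal/mol, is 0.3 kcal/mol off, within the allowance. This step belongs to the 87 steps counted.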